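Read as drawn, `CC[N:5]=[N+:1]=[N-:7]` carries an ethyl group on N5, and its other end, N7, is a terminal nitrogen with no substituent, joined to N5 through the central nitrogen N1. The alkyne `[CH:8]#[C:4]c1cccc(C#N)c1` also has two distinct ends: C4 bears a benzene ring with a cyano group meta to the alkyne, and C8 bears a hydrogen. Both reactions start from these two molecules, and both close a five-membered ring of N5, N1, N7 and the two alkyne carbons. Two bonds form in each, and the fork lies in which nitrogen meets which carbon.

On the substituted carbon at terminal nitrogen path, `CC[N:5]=[N+:1]=[N-:7].N#Cc1cccc([C:4]#[CH:8])c1>>CC[n:5]1[n:1][n:7][c:4](-c2cccc(C#N)c2)[cH:8]1`, N5-C8 and N7-C4 form. On the substituted carbon at substituted nitrogen path, `CC[N:5]=[N+:1]=[N-:7].N#Cc1cccc([C:4]#[CH:8])c1>>CC[n:5]1[n:1][n:7][cH:8][c:4]1-c1cccc(C#N)c1`, N5-C4 and N7-C8 form. The aryl-bearing ring carbon is bonded to N7 in `CC[n:5]1[cH:8][c:4](-c2cccc(C#N)c2)[n:7][n:1]1` and to N5 in `CCn1nncc1-c1cccc(C#N)c1`.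

The forecaster reasoned that the two barriers would nearly coincide with a plain phenyl ring on C4. It reasoned that the meta cyano group would tip this balance by pulling electron density out of the ring. The forecaster argued that the alkyne would then act as the acceptor and the azide as the donor. It expected the empty orbital of the alkyne to be larger on C8, and it expected the filled orbital of the azide to be larger on N5. Pairing the large lobes would join N5 to C8 and N7 to C4. The forecaster expected that the substituted carbon at terminal nitrogen path would have the lower barrier. The forecaster judged that a meta group on the ring and a simple alkyl group on the azide would act only weakly, and that the gap between the two barriers would be small.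

Unless the sentence names something else, read every energy as electronic energy at ωB97M-V/def2-TZVP on geometries from B3LYP-D3(BJ)/def2-SVP in the gas phase and every barrier as measured from the separated molecules. On the order of the two barriers, the blind forecast that the substituted carbon at terminal nitrogen path would have the lower barrier does not hold: the barrier in electronic energy above the separated molecules at ωB97M-V/def2-TZVP//B3LYP-D3(BJ)/def2-SVP in the gas phase on the substituted carbon at substituted nitrogen path, 17.9 kcal/mol, is lower than that on the substituted carbon at terminal nitrogen path, 19.1 kcal/mol. The blind forecast of 1.2 kcal/mol for the gap by which the substituted carbon at terminal nitrogen path would lie below the other, both barriers taken in electronic energy above the separated molecules at ωB97M-V/def2-TZVP//B3LYP-D3(BJ)/def2-SVP in the gas phase, came out 2.4 kcal/mol too large. In the calculation, the barrier in electronic energy above the separated molecules at ωB97M-V/def2-TZVP//B3LYP-D3(BJ)/def2-SVP in the gas phase of the substituted carbon at terminal nitrogen path lies 1.2 kcal/mol above that of the substituted carbon at substituted nitrogen path. The substituted carbon at substituted nitrogen path is favoured over the substituted carbon at terminal nitrogen path, of the paths computed.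

Which features of the two saddle points can be set side by side? At each of them the reacting atoms form a ring of five atoms. By bond order is meant the Wiberg bond order in the IAO basis, by charge the IAO charge, at B3LYP-D3(BJ)/def2-SVP. The forming bonds come first. N5-C8 at the transition state of the substituted carbon at terminal nitrogen path, 2.13 Å, is shorter than N7-C4, 2.28 Å. On progress, at the transition state of the substituted carbon at terminal nitrogen path, N5-C8 and N7-C4 are about equally far along. The same two questions go to the other saddle point. N5-C4 at the transition state of the substituted carbon at substituted nitrogen path, 2.22 Å, is longer than N7-C8, 2.13 Å. N7-C8 and N5-C4 are about equally far along at the transition state of the substituted carbon at substituted nitrogen path. Along the reaction coordinate, the transition state is early in both paths.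

As for the azide ends, the two paths are about the same in the charge on N5 and the charge on N7, all at the transition state. The alkyne carbons come next. One saddle point carries -0.19 e on C8 at the transition state of the substituted carbon at terminal nitrogen path, beside -0.06 e on C4. The other carries -0.03 e on C4 at the transition state of the substituted carbon at substituted nitrogen path, beside -0.20 e on C8.

For the overall reaction, the reaction energy in electronic energy between the separate, relaxed molecules of the two sides at ωB97M-V/def2-TZVP//B3LYP-D3(BJ)/def2-SVP in the gas phase on the substituted carbon at substituted nitrogen path, -74.3 kcal/mol, is higher than that on the substituted carbon at terminal nitrogen path, -77.2 kcal/mol. Last, the barrier in electronic energy above the separated molecules at B3LYP-D3(BJ)/def2-SVP in the gas phase on the substituted carbon at substituted nitrogen path, 12.3 kcal/mol, is lower than that on the substituted carbon at terminal nitrogen path, 13.7 kcal/mol.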